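`CC(C)/[CH:2]=[S+:8]/[O-:1].C/[CH:5]=[CH:6]\C=O`

Student: How do these two molecules join up, bond by bond, and where along the way is the top of the climb?

Tutor: The bonds to make are C2-C5 and O1-C6 in `CC(C)/[CH:2]=[S+:8]/[O-:1].C/[CH:5]=[CH:6]\C=O>>CC(C)[C@@H:2]1[S:8][O:1][C@@H:6](C=O)[C@H:5]1C`; C2-S8 drops to a single bond, and C5-C6 drops to a single bond.

The step drawn here, read from left to right, is a 1,3-dipolar cycloaddition of a sulfine (a thiocarbonyl oxide) to an alkene.

Take the left side one partner at a time. In `CC(C)/[CH:2]=[S+:8]/[O-:1]`, C2 carries an isopropyl group and one hydrogen and is double-bonded to S8; S8 bears the formal plus charge, and O1, bonded to S8, bears the formal minus charge. In `C/[CH:5]=[CH:6]\C=O`, C5 carries the methyl group, C6 carries the formyl group, and the double bond joins C5 and C6.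

Now the right side, `CC(C)[C@@H:2]1[S:8][O:1][C@@H:6](C=O)[C@H:5]1C`. The ring runs C2, S8, O1, C6, C5 and back to C2, a ring of five atoms. The isopropyl group stays on C2, the methyl group on C5 and the formyl group on C6. C2 and S8 stay bonded, and so do S8 and O1, now with the formal charges gone. C2, C5 and C6 are all drawn with a fixed configuration. Both new bonds close this one ring, each joining an end of the sulfine to an end of the alkene: C2 to C5, and O1 to C6. The transition state in the calculation is exo, with the formyl group s-cis to the C5-C6 double bond, and the reacting atoms form a ring of five atoms there.

That leaves the path itself to follow, from the reactant end to the product end. Two conventions come with the numbers ahead. Unless something else is named, an energy here is an electronic energy at B3LYP-D3(BJ)/def2-SVP in the gas phase, and a barrier is counted from the complex of the two partners. The bond orders are of Wiberg's kind, in the IAO basis and the charges are IAO charges.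

Where does the transition state lie? The transition state comes at 47% of the stretch of the path in which the bonds change, and judged by how far the bond changes have come, the transition state is early. Reaching it takes, in the calculation, a barrier of 18.0 kcal/mol in electronic energy above the complex of the two partners at B3LYP-D3(BJ)/def2-SVP in the gas phase. Beside that stands a barrier of 26.6 kcal/mol in electronic energy above the complex of the two partners at ωB97M-V/def2-TZVP//B3LYP-D3(BJ)/def2-SVP in the gas phase.

Now turn to the atoms C2, C5, O1 and C6: 50% into the stretch of the path in which the bonds change, the electronic energy at B3LYP-D3(BJ)/def2-SVP in the gas phase stands at 17.8 kcal/mol above the complex of the two partners; C2-C5 is 2.01 Å long (bond order 0.55), O1-C6 is 2.23 Å long (0.33).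

Do the two new bonds change together or one after the other? Along the path the bonds change in one stage, and along the path O1-C6 lags behind C2-C5. C2-C5 is half changed at 47% of the stretch of the path in which the bonds change, and O1-C6 is half changed at 64% of that stretch.

Stay with the same atoms, C2, C5, O1 and C6, once more: 100% into the stretch of the path in which the bonds change, the electronic energy at B3LYP-D3(BJ)/def2-SVP in the gas phase stands at 17.1 kcal/mol below the complex of the two partners; C2-C5 is 1.57 Å long (bond order 0.97), O1-C6 is 1.59 Å long (0.88). The point at 100% of that stretch is not the path's end: its energy stands 13.8 kcal/mol above the minimum at the product end of the path. The calculation gives the step a reaction energy of -30.9 kcal/mol in electronic energy between the minima at the two ends of the path at B3LYP-D3(BJ)/def2-SVP in the gas phase. A basis as small as def2-SVP describes oxidised sulfur poorly. With the geometries unchanged, a better level, ωB97M-V/def2-TZVP, gives this step a reaction energy of -26.9 kcal/mol.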